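Student: Everyone quotes "the barrier" of this step, so which number is it?

Tutor: Take the structures in order. In `CC(=O)O/[CH:6]=[CH:1]\[CH:8]=[CH2:2].c1coc([CH:9]=[O:5])n1>>CC(=O)O[C@@H:6]1[CH:1]=[CH:8][CH2:2][O:5][C@H:9]1c1ncco1` the new bonds to make are C6-C9 and C2-O5. As drawn, C9-O5 drops to a single bond, C6-C1 and C8-C2 each drop to a single bond, and C1-C8 rises to a double bond. The product has a six-membered ring running through C6, C1, C8, C2, O5 and C9. At the transition state the reacting atoms form a ring of six atoms, and its shape is endo.

As drawn, from left to right, this step is a hetero-Diels-Alder reaction of a diene with a heterodienophile.

Now the open questions. How high does the saddle point stand above the two separated molecules? And does that height stay put when the kind of energy, the level or the medium is changed?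

We need one number to start from, with its terms spelled out: energies are given in electronic energy at ωB97M-V/def2-TZVP//B3LYP-D3(BJ)/def2-SVP in the gas phase and a barrier is counted from the separated molecules, unless something else is named. The calculation gives the step a barrier that comes to 26.4 kcal/mol above the separated molecules, in electronic energy at ωB97M-V/def2-TZVP//B3LYP-D3(BJ)/def2-SVP in the gas phase.

Now go through the kinds of energy one at a time, on the same saddle point. Zero-point energy comes in next, with a barrier that comes to 28.2 kcal/mol above the separated molecules, in electronic energy with zero-point energy at ωB97M-V/def2-TZVP//B3LYP-D3(BJ)/def2-SVP in the gas phase. For enthalpy the calculation has a barrier that comes to 27.3 kcal/mol above the separated molecules, in enthalpy at ωB97M-V/def2-TZVP//B3LYP-D3(BJ)/def2-SVP in the gas phase. Free energy brings a barrier that comes to 42.2 kcal/mol above the separated molecules, in free energy (harmonic, 1 atm) at ωB97M-V/def2-TZVP//B3LYP-D3(BJ)/def2-SVP in the gas phase.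

The treatment of low modes after Grimme gives each vibration an entropy between that of a harmonic oscillator and that of a free rotor, closer to the rotor the softer the vibration, while zero-point energy and enthalpy stay harmonic.

With that treatment the step shows a barrier that comes to 42.9 kcal/mol above the separated molecules, in free energy (low modes after Grimme, 1 atm) at ωB97M-V/def2-TZVP//B3LYP-D3(BJ)/def2-SVP in the gas phase. The standard state is the remaining choice, and the calculation has a barrier that comes to 40.4 kcal/mol above the separated molecules, in free energy (harmonic, 1 M) at ωB97M-V/def2-TZVP//B3LYP-D3(BJ)/def2-SVP in the gas phase. Beside it stands a barrier that comes to 41.0 kcal/mol above the separated molecules, in free energy (low modes after Grimme, 1 M) at ωB97M-V/def2-TZVP//B3LYP-D3(BJ)/def2-SVP in the gas phase. The climb can also be read as a shift: the barrier, counted from the separated molecules, rises by 14.6 kcal/mol when free energy (low modes after Grimme, 1 M) takes the place of electronic energy at B3LYP-D3(BJ)/def2-SVP in the gas phase.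

Next, keep the structures and change the method. With the saddle point and the minima on both sides kept as optimised at B3LYP-D3(BJ)/def2-SVP, the barrier in electronic energy above the separated molecules in the gas phase comes to 21.4 kcal/mol at B3LYP-D3(BJ)/def2-SVP, 26.1 kcal/mol at B3LYP-D3(BJ)/def2-TZVP, 22.4 kcal/mol at M06-2X/6-31G(d), 29.3 kcal/mol at ωB97X-D/def2-TZVP and 26.4 kcal/mol at ωB97M-V/def2-TZVP. And against the level that built the geometries? With B3LYP-D3(BJ)/def2-SVP as the reference, B3LYP-D3(BJ)/def2-TZVP//B3LYP-D3(BJ)/def2-SVP gives a barrier, counted from the separated molecules, that is 4.7 kcal/mol higher, in electronic energy in the gas phase. Likewise, with B3LYP-D3(BJ)/def2-SVP as the reference, ωB97X-D/def2-TZVP//B3LYP-D3(BJ)/def2-SVP gives a barrier, counted from the separated molecules, that is 7.9 kcal/mol higher, in electronic energy in the gas phase.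

The medium is the remaining question, and four continuum cases answer it. At B3LYP-D3(BJ)/def2-SVP, in electronic energy, a conductor-like polarizable continuum model of acetonitrile in place of the gas phase raises the barrier, counted from the separated molecules, by 1.2 kcal/mol. Next, at B3LYP-D3(BJ)/def2-SVP, in electronic energy, the SMD (solvation model based on density) continuum model of acetonitrile in place of the gas phase moves the barrier, counted from the separated molecules, by 0.6 kcal/mol: the two values count as about the same. Then, at B3LYP-D3(BJ)/def2-SVP, in electronic energy, a conductor-like polarizable continuum model of toluene in place of the gas phase moves the barrier, counted from the separated molecules, by 0.7 kcal/mol: the two values count as about the same. The fourth case reads alike in form: at B3LYP-D3(BJ)/def2-SVP, in electronic energy, the SMD (solvation model based on density) continuum model of toluene in place of the gas phase moves the barrier, counted from the separated molecules, by 0.7 kcal/mol: the two values count as about the same.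

Now to where the step leads. The step has a reaction energy that comes to -15.9 kcal/mol between the minima at the two ends of the path, in electronic energy at B3LYP-D3(BJ)/def2-SVP in the gas phase. The path ends on a reaction energy that comes to -22.4 kcal/mol between the minima at the two ends of the path, in electronic energy at ωB97M-V/def2-TZVP//B3LYP-D3(BJ)/def2-SVP in the gas phase.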